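Where in the transition state for loss of dinitrogen does the exchange of a single ring substituent show? The fluoro member starts from `FC1=C[C@@H](c2ccccc2)N=NC1` and the methoxycarbonyloxy member from `COC(=O)OC1=C[C@H](c2ccccc2)N=NC1`. Each is a six-membered ring with two adjacent nitrogen atoms, a phenyl group and two ring double bonds. For the fluoro member the reaction runs `F[C:8]1=[CH:9][C@@H:3](c2ccccc2)[N:6]=[N:1][CH2:5]1>>F[C:8](/[CH:9]=[CH:3]\c1ccccc1)=[CH2:5].[N:6]#[N:1]`. Two bonds break, C3-N6 and C5-N1, and the ring opens to a diene and dinitrogen. C8-C5 rises to a double bond, C3-C9 rises to a double bond, N1-N6 rises to a triple bond, and C9-C8 drops to a single bond.

Only the group on C8 differs. C8 keeps all its neighbours. It is bonded to C5, one end of the breaking C5-N1, and through C9 it reaches C3, one end of the breaking C3-N6. How high is the barrier for each member? Does C5-N1, beside the substituted carbon, respond to the exchange, or C3-N6, one atom further off?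

Barriers are counted from the reactant at its lowest located minimum; unless something else is named they are given in electronic energy, in the gas phase, at ωB97M-V/def2-TZVP//B3LYP-D3(BJ)/def2-SVP. Taking the two members in turn, from the methoxycarbonyloxy member to the fluoro member the barrier in electronic energy above the reactant at its lowest located minimum at ωB97M-V/def2-TZVP//B3LYP-D3(BJ)/def2-SVP in the gas phase goes down by 1.1 kcal/mol, from 14.1 kcal/mol to 13.0 kcal/mol. A second comparison stands beside this one: the barrier in electronic energy above the reactant at its lowest located minimum at B3LYP-D3(BJ)/def2-SVP in the gas phase for the methoxycarbonyloxy member, 9.9 kcal/mol, and that for the fluoro member, 9.1 kcal/mol, are about the same.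

Now the transition states, beginning with the bond beside the substituted carbon. The optimised structures have C5-N1 measuring 1.76 Å at the transition state of the fluoro member and C5-N1 measuring 1.73 Å at the transition state of the methoxycarbonyloxy member. Then comes C3-N6, at the carbon bearing the phenyl group. C3-N6 at the transition state of the fluoro member, 1.90 Å, is shorter than that bond at the transition state of the methoxycarbonyloxy member, 1.97 Å. Each member also sets its own two distances against each other: C5-N1 at the transition state of the fluoro member, 1.76 Å, is shorter than C3-N6, 1.90 Å, and C5-N1 at the transition state of the methoxycarbonyloxy member, 1.73 Å, is shorter than C3-N6, 1.97 Å.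

How far has each breaking bond changed at this point? By bond order is meant the Wiberg bond order in the IAO basis, at B3LYP-D3(BJ)/def2-SVP. The two members are about the same in the share of its change in bond order that C3-N6 has made and the share of its change in bond order that C5-N1 has made, all at the transition state. In the calculation, the transition state is early in both members.

The step ends at the diene and dinitrogen, where the reaction energy in electronic energy between the separate, relaxed molecules of the two sides at ωB97M-V/def2-TZVP//B3LYP-D3(BJ)/def2-SVP in the gas phase for the methoxycarbonyloxy member, -36.2 kcal/mol, is higher than that for the fluoro member, -37.6 kcal/mol. Does the C3-N6 distance at the transition state go along with the barrier here?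

In this pair the lower barrier in electronic energy above the reactant at its lowest located minimum at ωB97M-V/def2-TZVP//B3LYP-D3(BJ)/def2-SVP in the gas phase goes with the shorter C3-N6 distance at the transition state.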